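Here is the problem as it is set. The reaction is `CC(O)[CH:2](C)C[CH2:3][OH:7]>>CC(O)[C:2]1(C)C[CH2:3]1.[OH2:7]`. How high is the barrier of this step, and what is its reaction energy? The convention for the answer: what follows is electronic energy at B3LYP-D3/TZVP in the gas phase wherever nothing else is named, with each barrier counted from the reactant as the data set optimised it on its own. The RGD1 data set reports no path followed from this saddle point at a DFT level; it assigned the saddle point to this reaction with a trained classifier; the energies, at B3LYP-D3/TZVP, are the set's own, and the bond orders and charges are ours, at B3LYP-D3(BJ)/def2-SVP on the set's geometries.

Now the solution, and you begin with the drawn structures. What does the reactant offer? C2 carries H2, a methyl group, the carbon that bears the spectator hydroxyl group, and a methylene group. That methylene group is bonded to C3, and C3 bears the hydroxyl oxygen O7. On the product side you find a three-membered carbon ring and a water molecule.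

Which bonds must change? You can read four of them off the two drawings. C2-C3 forms and so the small ring closes. O7-H2 forms and gives water. C2-H2 breaks. C3-O7 breaks. What kind of transition state does that make? The reacting atoms C2, H2, O7 and C3 form a ring of four atoms.

How high should the climb be? The forecaster reasoned that two strong bonds have to be given up with nothing around to stabilise developing charge. It reasoned further that the ring being made is itself costly, so it expected a very high barrier. The forecaster thought that the alkyl groups on C2 would help the hydrogen to migrate somewhat, so it expected a value a little below the highest gas-phase eliminations of this kind.

For this case the calculation gives a barrier of 92.6 kcal/mol in electronic energy at B3LYP-D3/TZVP in the gas phase (above the reactant as the data set optimised it on its own). On the barrier: the blind forecast of 98.0 kcal/mol for the barrier in electronic energy at B3LYP-D3/TZVP in the gas phase (above the reactant as the data set optimised it on its own) lies 5.4 kcal/mol over the calculated value.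

What about the two sides? Between them the calculation gives a reaction energy of 21.1 kcal/mol in electronic energy at B3LYP-D3/TZVP in the gas phase (between the molecules of the two sides, each as the data set optimised it on its own). For the way back you then have a reverse barrier in electronic energy at B3LYP-D3/TZVP in the gas phase (above the separate products, each as the data set optimised it on its own) that comes to 71.5 kcal/mol.

Next you ask what the saddle point looks like. The forecaster expected ring closure to come behind hydrogen transfer and carbon-oxygen cleavage, so the new carbon-carbon contact should still be long. It expected the bond from C2 to the hydrogen to be clearly stretched, with the hydrogen roughly in the middle between its two partners.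

The geometry of the saddle point shows C2-C3 at 2.08 Å and O7-H2 at 1.47 Å and C2-H2 at 1.20 Å and C3-O7 at 2.39 Å at the transition state. On the ring-closing contact: the forecast of 2.20 Å for C2-C3 is 0.12 Å longer than the calculated value and counts as a hit. On the bond from carbon to hydrogen: the forecast of 1.45 Å for C2-H2 is 0.25 Å longer than the calculated value.

How far has each bond changed? You need one definition here: charges are IAO charges and bond orders are Wiberg bond orders in the IAO basis, at B3LYP-D3(BJ)/def2-SVP on the data set's geometries. Take the bond to the leaving oxygen: C3-O7 stands at 62% of its change in bond order at the transition state. Of the other three, C2-C3 stands at 29% of its change in bond order, O7-H2 stands at 26% of its change in bond order, and C2-H2 stands at 33% of its change in bond order. Set the carbon-oxygen bond beside the ring-closing bond: at the transition state, C3-O7 is further along than C2-C3. Of the two breaking bonds, the bond order of C2-H2 at the transition state, 0.61, is larger than that of C3-O7, 0.37. For the four as a group, on average the four forming and breaking bonds stand at 38% of their change in bond order at the transition state, and the transition state is early.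

Where does the charge sit? The calculation gives O7 with a charge of -0.83 e at the transition state and H2 with a charge of 0.23 e. The two carbon atoms come out as C2 with a charge of -0.10 e and C3 with a charge of -0.05 e.

The answer: a barrier of 92.6 kcal/mol in electronic energy at B3LYP-D3/TZVP in the gas phase (above the reactant as the data set optimised it on its own); a reaction energy of 21.1 kcal/mol in electronic energy at B3LYP-D3/TZVP in the gas phase (between the molecules of the two sides, each as the data set optimised it on its own).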